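I start with what the forecaster had in front of it. It saw the drawn structures and the bonds that change. Every computed number stayed hidden from it. Here is the step as drawn: `COC(=O)[C:5]1=[CH:4]C[CH:3]=[CH:7]1.C1COC([CH:2]=[O:8])O1>>COC(=O)[C:5]1=[CH:7][C@H:3]2C[C@@H:4]1[C@H:2](C1OCCO1)[O:8]2`. As drawn, from left to right, this step is a hetero-Diels-Alder reaction of a diene with a heterodienophile. Partner A is `COC(=O)[C:5]1=[CH:4]C[CH:3]=[CH:7]1`, which bears C3, C4, C5 and C7, and partner B is `[O:8]=[CH:2]C1OCCO1`, which bears C2 and O8.

I read the structures before anything else. Partner A is a five-membered ring. C4 and C5 share one double bond, C7 and C3 share the other, and a ring methylene links C3 to C4. The ester group stands on C5. In partner B, C2 is the aldehyde carbon and O8 is its oxygen. C2 also carries a five-membered ring with two oxygens.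

Two bonds form, C4-C2 and C3-O8. C5-C7 rises to a double bond. C4-C5, C7-C3 and C2-O8 each drop to a single bond. That is all the drawing tells me, and I commit to it.

Now the forecaster's reasoning. The forecaster reasoned that the aldehyde carbon would hold the low-lying empty orbital. It reasoned that C4 would carry the larger filled-orbital coefficient. It expected the carbon-carbon bond to form well ahead for those reasons. The forecaster thought the carbon-oxygen bond would close only once charge had built up on the oxygen. It expected C3-O8 to stay noticeably longer than C4-C2 at the saddle point. The forecaster thought the ring on C2 would lower the empty orbital a little. It judged that the ester group would pull density out of the diene. It expected this mismatched pairing to keep the barrier up. It pictured a central transition state.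

I turn to the calculation and take the height. Energies are given in electronic energy at ωB97M-V/def2-TZVP//B3LYP-D3(BJ)/def2-SVP in the gas phase and a barrier is counted from the separated molecules, unless something else is named. The calculation gives a barrier that comes to 15.9 kcal/mol in electronic energy above the separated molecules at ωB97M-V/def2-TZVP//B3LYP-D3(BJ)/def2-SVP in the gas phase. The blind forecast of 25.0 kcal/mol for the barrier in electronic energy above the separated molecules at ωB97M-V/def2-TZVP//B3LYP-D3(BJ)/def2-SVP in the gas phase came out 9.1 kcal/mol too high. Across the whole step I find a reaction energy that comes to -17.3 kcal/mol in electronic energy between the separate, relaxed molecules of the two sides at ωB97M-V/def2-TZVP//B3LYP-D3(BJ)/def2-SVP in the gas phase.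

Now the saddle point itself. Its reacting atoms form a ring of six atoms, and the approach is exo. The path runs in one stage, with a single imaginary frequency of 456i cm-1.

I go to the carbon-carbon bond. The optimised structure has C4-C2 at 1.91 Å at the transition state. The forecast of 2.05 Å for C4-C2 came out 0.14 Å too long, which counts as a hit. For scale, the finished bond stands at C4-C2 at 1.56 Å at the product end of the path.

The oxygen side is next. Here I find C3-O8 at 2.21 Å at the transition state. The forecast of 2.38 Å for C3-O8 came out 0.17 Å too long. The closed ring then has C3-O8 at 1.46 Å at the product end of the path.

How far has each bond come? I need a measure for that. By bond order is meant the Wiberg bond order in the IAO basis, by charge the IAO charge, at B3LYP-D3(BJ)/def2-SVP. The two new bonds carry a bond order of 0.52 for C4-C2 at the transition state and a bond order of 0.27 for C3-O8. The three ring bonds of partner A carry a bond order of 1.39 for C5-C7, a bond order of 1.27 for C4-C5 and a bond order of 1.46 for C7-C3. The aldehyde bond of partner B stands at a bond order of 1.41 for C2-O8.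

Now I set those figures on a scale. C4-C2 has made 54% of its change in bond order, and C3-O8 has made 29% of its change in bond order. On average the two forming bonds stand at 42% of their change in bond order. The blind forecast that the transition state would be central holds: the transition state is central.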